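Two bonds change in `Clc1ccccc1C(c1ccccc1Cl)[S@H+:2][SiH2-:3]>>Clc1ccccc1C(c1ccccc1Cl)[S:2][SiH3:3]`: Si3-H2 forms and S2-H2 breaks. The step drawn here, read from left to right, is a shift of a hydrogen from sulfur to silicon in the Lewis adduct of a silylene with a single thiol molecule, the second half of the insertion into the S-H bond, computed in the gas phase. On the left stands a single molecule, `[SiH2-:3][SH+:2]C(c1ccccc1Cl)c1ccccc1Cl`. Its organic group is a bis(ortho-chlorophenyl)methyl group, and each chlorine stands four bonds away from the sulfur S2. S2 carries a formal positive charge and has three bonds, one of them to H2 and one to Si3. The labelled drawing marks S2 as a stereocentre. Si3 carries a formal negative charge and has three bonds and a lone pair; on this side H2 is a hydrogen on sulfur, and the silicon has two hydrogens of its own. On the right stands a single molecule as well, `[SiH3:3][S:2]C(c1ccccc1Cl)c1ccccc1Cl`, a silyl sulfide of that same diarylmethyl group. There H2 is one of three hydrogens on Si3, which carries no formal charge. S2 has two bonds, no formal charge and no stereo mark. The lone pair implied at Si3 on the left has no counterpart on the right, where all of its valence electrons sit in bonds. S2 has two lone pairs on the right, against one on the left. A reaction energy here is the product side's energy less the reactant side's, taken between the reactant and the product, each at its lowest located minimum; everything here is at B3LYP-D3(BJ)/def2-SVP in the gas phase, the geometries and harmonic frequencies too; the class is one in which one molecule becomes another; free energies are for ideal gases at 298.15 K, each species at 1 atm; the entropy term of a correction is minus that temperature times the change of entropy, so a loss of entropy gives it a plus sign. The electronic reaction energy of this step, -44.2 kcal/mol, becomes -42.3 kcal/mol in free energy: the correction amounts to +1.9 kcal/mol. As many molecules come out as went in, so free motion is neither won nor lost to speak of: the entropy term alone comes to +1.3 kcal/mol; zero-point energy and thermal enthalpy make up the other +0.6 kcal/mol of the correction. Over 17,607 computed steps of every class in which one molecule becomes another (up to 26 non-hydrogen atoms), the corrections centre on a median of +0.1 kcal/mol, with four in five between -1.6 kcal/mol and +3.1 kcal/mol; so the rule by the count of molecules reads, for a step of no known class: its electronic reaction energy unchanged, with 3.0 kcal/mol as the margin. +1.3 kcal/mol is the median correction of 141 counted steps of this one class; four in five of them lie from +0.5 kcal/mol to +2.2 kcal/mol; this step lies inside that range. The reaction energy in free energy of a further step of this class is estimated as its electronic reaction energy plus 1.3 kcal/mol, the margin being 0.9 kcal/mol (that range's widest reach from the median: at least four in five of the counted corrections are inside that margin); it is the correction's spread that the margin measures: how accurate the reaction energy is at this level is another matter; a class whose margin is over half of its median (0.9 kcal/mol on 1.3 kcal/mol) settles the correction's sign in four cases of five and leaves its size between +0.5 kcal/mol and +2.2 kcal/mol: the sign carries over, the amount does not. Here the rule by the count of molecules leaves -44.2 kcal/mol as it stands, and the calculation gives -42.3 kcal/mol: a gap of 1.9 kcal/mol, inside that rule's margin of 3.0 kcal/mol. With the class's median instead, -44.2 kcal/mol plus 1.3 kcal/mol makes -42.9 kcal/mol, 0.6 kcal/mol away from the computed -42.3 kcal/mol, inside the class's margin of 0.9 kcal/mol; on this step the class's rule is the closer of the two.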